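`C/[N:6]=[C:5](\c1cc(F)cc(F)c1)[N:7]=[N+:4]=[N-:9]`

As drawn, a methyl group sits on N6 and a difluorophenyl ring sits on C5, and N7 carries only the rest of a nitrogen chain. The reactant is `C/[N:6]=[C:5](\c1cc(F)cc(F)c1)[N:7]=[N+:4]=[N-:9]`. N6 is an imine nitrogen, double-bonded to C5. C5 holds three neighbours: N6, the aryl ring and N7. N7 is the attached end of an azide group, a chain of three nitrogens running N7, N4, N9, with a formal positive charge on N4 and a formal negative charge on N9. The aryl ring carries two fluorines, both meta to the ring carbon attached to C5, so neither fluorine stands on a carbon next to that attachment point. Follow the atoms from N6 through C5, N7 and N4 and the chain ends at N9, so the two ends that meet belong to one molecule.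

The labelled step is `C/[N:6]=[C:5](\c1cc(F)cc(F)c1)[N:7]=[N+:4]=[N-:9]>>C[n:6]1[c:5](-c2cc(F)cc(F)c2)[n:7][n:4][n:9]1`. N6-N9 forms, joining the imine nitrogen to the terminal nitrogen of the azide group, and that is the one new bond; no bond breaks as drawn. In the same step N6-C5 and N7-N4 each drop to a single bond and C5-N7 gains double-bond character. No bond to the methyl group or to the aryl ring changes.

The product is `C[n:6]1[n:9][n:4][n:7][c:5]1-c1cc(F)cc(F)c1`, a tetrazole and an isomer of the reactant. Its ring has five atoms, four nitrogens and one carbon. Going round, the ring runs N6, N9, N4, N7, C5 and back to N6. The methyl group stays on N6, now a ring nitrogen. The difluorophenyl ring stays on C5, the one ring carbon, which lies between N6 and N7. N7, N4 and N9 carry no substituent, and the formal charges of the azide group are gone from the drawing.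

This reaction's class has a card, which rests on 34 reactions of our own computing; each is, as drawn, an azide-tetrazole ring closure, and has a path that joins its two ends; all of them start from an N-methylimidoyl azide. The level is ωB97M-V/def2-TZVP//B3LYP-D3(BJ)/def2-SVP in the gas phase, the energies are electronic, and a barrier counts from the minimum at the reactant end of the path. On the card the middle eight tenths of the barriers run from 13.6 kcal/mol to 14.0 kcal/mol, around a median of 13.8 kcal/mol. The card's test on itself: each member is left out in turn and given the median of the others; the mean absolute error is 0.2 kcal/mol, and 100% of the estimates lie within two kcal/mol. Left out in its turn, this reaction is given 13.8 kcal/mol. The barrier from the calculation itself is 13.9 kcal/mol. This barrier lies at the upper edge of the span in which eight of ten of the card's barriers lie. The estimate came out 0.1 kcal/mol too low, a miss about as large as the card's mean error of 0.2 kcal/mol. At the saddle point, N6-N9 measures 2.18 Å to 2.20 Å in eight of ten of the card's reactions, 2.19 Å by the card's estimate and 2.19 Å in the calculation. As judged by how far its bonds have changed, the saddle point is early.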